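Look at what is drawn before you reach for any energy. You have a diene, `[CH2:6]=[CH:8]/[CH:5]=[CH:4]/OC` in one member and `[CH2:6]=[CH:8]/[CH:5]=[CH:4]/F` in the other, and the same quinone, `O=C1C=CC(=O)[C:2](Br)=[CH:7]1`, in both. What sits on the reacting atoms? On the quinone, bromine sits on C2, and C7 beside it carries a hydrogen. On the diene, C6 is a bare methylene end and C4 carries the one group that differs: methoxy or fluoro. Two bonds form, C6-C2 at one end and C4-C7 at the other, and the reacting atoms make a ring of six atoms at an exo transition state. Where is the change, then? Directly on an atom that gains a bond, C4.

What would you expect from those structures alone? The forecaster reasoned that the lone pair on the methoxy oxygen would feed straight into the diene and strengthen its attack on the quinone. It argued that fluorine would pull electrons away and give back only weakly. The forecaster concluded that electronic effects would settle the matter, and it expected the methoxy member to have the lower barrier. It also guessed a definite size for the gap.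

Barriers are counted from the separated molecules; unless something else is named they are given in electronic energy, in the gas phase, at ωB97M-V/def2-TZVP//B3LYP-D3(BJ)/def2-SVP. The blind forecast that the methoxy member would have the lower barrier holds: the barrier in electronic energy above the separated molecules at ωB97M-V/def2-TZVP//B3LYP-D3(BJ)/def2-SVP in the gas phase for the fluoro member, 18.3 kcal/mol, is higher than that for the methoxy member, 16.4 kcal/mol. As to the size of that gap, the blind forecast of 4.0 kcal/mol for the gap by which the methoxy member would lie below the other, both barriers taken in electronic energy above the separated molecules at ωB97M-V/def2-TZVP//B3LYP-D3(BJ)/def2-SVP in the gas phase, came out 2.1 kcal/mol too large. What does the swap of one group do, read from one member to the other? The barrier in electronic energy above the separated molecules at ωB97M-V/def2-TZVP//B3LYP-D3(BJ)/def2-SVP in the gas phase of the fluoro member lies 1.9 kcal/mol above that of the methoxy member. Beside that pair stands another: the barrier in electronic energy above the separated molecules at B3LYP-D3(BJ)/def2-SVP in the gas phase for the fluoro member, 12.0 kcal/mol, is higher than that for the methoxy member, 9.6 kcal/mol.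

Now open up each transition state and take the bonds one at a time. The charges are IAO charges and the bond orders are of Wiberg's kind, in the IAO basis, at B3LYP-D3(BJ)/def2-SVP. C4 carries the group, and the bond that forms there is C4-C7, the one to ask about next. How far has it come? The share of its change in bond order that C4-C7 has made at the transition state of the methoxy member, 28%, is smaller than that at the transition state of the fluoro member, 36%. Go to the other end of the diene, to the methylene carbon C6 and the bromine-bearing C2. There, the share of its change in bond order that C6-C2 has made at the transition state of the methoxy member, 46%, is larger than that at the transition state of the fluoro member, 34%. Now set each member's two bonds beside each other. At the transition state of the methoxy member, C4-C7 is less advanced than C6-C2, while C4-C7 and C6-C2 are about equally far along at the transition state of the fluoro member. Where do these structures sit on the path? The transition state is early in both members.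

What of the charges on the atoms that meet at C4-C7? The charge on C4 at the transition state of the methoxy member, 0.13 e, is more negative than that at the transition state of the fluoro member, 0.20 e, and the charge on C7 at the transition state of the fluoro member, -0.20 e, is more positive than that at the transition state of the methoxy member, -0.23 e. At the other pair of reacting atoms, the two members are about the same in the charge on C6 and the charge on C2, all at the transition state. Where does the step end, once both bonds stand? The reaction energy in electronic energy between the separate, relaxed molecules of the two sides at ωB97M-V/def2-TZVP//B3LYP-D3(BJ)/def2-SVP in the gas phase for the fluoro member, -45.1 kcal/mol, is lower than that for the methoxy member, -40.5 kcal/mol. And the share of change at C6-C2, does it go along with the barrier? In this pair the lower barrier in electronic energy above the separated molecules at ωB97M-V/def2-TZVP//B3LYP-D3(BJ)/def2-SVP in the gas phase goes with the larger share of its change in bond order that C6-C2 has made at the transition state.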